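How close must the radical carbon of the benzene ring stand to the alkene at the transition state, and what does the closure cost? The step as drawn, with its reacting atoms labelled, is `c1cc(-n2nc(c(c2NCc2cc(c(O)c([c:8]2)N(C(=O)CC)C[CH:2]=[CH2:1])Cl)C#N)CC)ccc1>>c1ccc(-n2nc(c(C#N)c2NCc2cc(c(c3N(C(CC)=O)C[C@@H:2]([CH2:1])[c:8]23)O)Cl)CC)cc1`.

What happens here is an attack of an aryl radical on an allyl group that makes a five-membered ring.

What can be read from the drawing? In the reactant, C8 is a ring carbon that carries the unpaired electron. One neighbour of C8 bears the amide nitrogen, and the other bears the side chain that holds the cyano-substituted pyrazole. The nitrogen also carries a propanoyl group and the allyl group, whose methylene links it to C2. C1 is the terminal methylene of the alkene. As drawn, C2-C8 forms and C1-C2 turns into a single bond, and no bond breaks.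

What has to be known about the alkene in the reactant? It comes with C1-C2 at 1.33 Å at the reactant end of the path. How far apart are the two reacting carbons at the saddle point, and what has become of the alkene there? The optimised structure has C2-C8 at 2.28 Å at the saddle, alongside C1-C2 measuring 1.35 Å at the transition state. And what do the same bonds measure once the ring is closed? The answer is C2-C8 measuring 1.53 Å at the path's end, alongside C1-C2 measuring 1.48 Å at the path's end.

Only now can the energies be asked for. For these, barriers count from the minimum at the start of the path, as gas-phase free energy (1 atm, 298 K, low modes after Grimme). The source of energies and coordinates is OrbMol v2, a neural network potential. How high is the climb to the transition state? The calculation finds a barrier that comes to 4.1 kcal/mol. Where does the step finish? Ring closure comes with a reaction energy that comes to -28.9 kcal/mol from the first minimum to the last. The path started from a single starting conformer. The potential approximates ωB97M-V with def2-TZVPD.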